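`CC(C)[C:2]([CH:3]=[CH2:8])=[O:9].C1[CH:1]=[CH:7]1`

Notes to self on what "the barrier" means for this cycloaddition. Two new bonds are needed: C8-C1 forms and O9-C7 forms. Alongside that, C3-C2 rises to a double bond, while C8-C3, C2-O9 and C1-C7 each drop to a single bond. The enone is `CC(C)[C:2]([CH:3]=[CH2:8])=[O:9]`, the cyclopropene is `C1[CH:1]=[CH:7]1`, and the bicyclic product is `CC(C)[C:2]1=[CH:3][CH2:8][C@H:1]2C[C@H:7]2[O:9]1`. At the transition state the reacting atoms form a ring of six atoms, and the approach is endo.

There is one saddle point. Which number do I quote for it? How high is it in each kind of energy, and from which starting point is it counted?

Convention, stated once: the level is ωB97M-V/def2-TZVP//B3LYP-D3(BJ)/def2-SVP in the gas phase and the energies are given in electronic energy, unless something else is named; a barrier is counted from the separated molecules. In that convention the calculation finds a barrier of 11.4 kcal/mol in electronic energy above the separated molecules at ωB97M-V/def2-TZVP//B3LYP-D3(BJ)/def2-SVP in the gas phase.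

Now the kinds of energy, one after another. With the vibrational ground level included I get a barrier of 13.1 kcal/mol in electronic energy with zero-point energy above the separated molecules at ωB97M-V/def2-TZVP//B3LYP-D3(BJ)/def2-SVP in the gas phase. The thermal step gives a barrier of 12.0 kcal/mol in enthalpy above the separated molecules at ωB97M-V/def2-TZVP//B3LYP-D3(BJ)/def2-SVP in the gas phase. Next in the series comes a barrier of 25.5 kcal/mol in free energy (harmonic, 1 atm) above the separated molecules at ωB97M-V/def2-TZVP//B3LYP-D3(BJ)/def2-SVP in the gas phase. On the geometry level itself, going from electronic energy to free energy (harmonic, 1 atm) at B3LYP-D3(BJ)/def2-SVP in the gas phase raises the barrier, counted from the separated molecules, by 14.1 kcal/mol.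

What about the soft vibrations? In the Grimme treatment each vibration's entropy is placed between that of a harmonic oscillator and that of a free rotor, moving toward the rotor as the vibration gets softer, while zero-point energy and enthalpy remain harmonic. Handled that way, the computed value is a barrier of 25.8 kcal/mol in free energy (low modes after Grimme, 1 atm) above the separated molecules at ωB97M-V/def2-TZVP//B3LYP-D3(BJ)/def2-SVP in the gas phase.

The standard state is the remaining choice of this sort. Keeping the harmonic treatment and changing the reference concentration, the result is a barrier of 23.6 kcal/mol in free energy (harmonic, 1 M) above the separated molecules at ωB97M-V/def2-TZVP//B3LYP-D3(BJ)/def2-SVP in the gas phase. With both changes applied the saddle point stands at a barrier of 23.9 kcal/mol in free energy (low modes after Grimme, 1 M) above the separated molecules at ωB97M-V/def2-TZVP//B3LYP-D3(BJ)/def2-SVP in the gas phase.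

Second question: where does the count start? With the other starting point the optimised structures give a barrier of 15.2 kcal/mol in electronic energy above the complex of the two partners at ωB97M-V/def2-TZVP//B3LYP-D3(BJ)/def2-SVP in the gas phase. The same zero also yields a barrier of 19.3 kcal/mol in free energy (harmonic, 1 M) above the complex of the two partners at ωB97M-V/def2-TZVP//B3LYP-D3(BJ)/def2-SVP in the gas phase. How far apart do the two zeros lie on the geometry level? There, counted from the complex of the two partners the barrier in electronic energy at B3LYP-D3(BJ)/def2-SVP in the gas phase is 5.1 kcal/mol higher than counted from the separated molecules. One caution: in a basis of this size each partner borrows the other's basis functions once the two are close, which lowers the complex and the transition state by a few kcal/mol against the separated molecules (basis-set superposition).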